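How far can the median of a class stand in for one of its members? Keep that question in mind while you look at the structures.

The reactant is `[H]/N=[C:1](/N)[NH:7][N:9]=[CH2:3]`, the product `[H]/N=[C:1](/N)[N+:9](=[CH2:3])[NH-:7]`. Follow the chain in the reactant: C1 carries an imine nitrogen and an amino group, and it is bonded to N7; N7 is bonded to N9, and N9 holds a double bond to the methylene carbon C3. Now look at the product. C1 keeps its two other nitrogens but sits on N9. What has to happen? C1-N9 forms and N7-C1 breaks. The amidine carbon moves from one nitrogen to its neighbour. N9 is drawn with a positive formal charge in the product, and N7, now at the end of the chain with one hydrogen, with a negative one.

To what class does this step belong? The members of the class share this much: C1-N9 forms, N7-C1 breaks, and C3-N9 changes its bond order, from one reactant molecule, in the RGD1 data set, computed anew at B3LYP-D3(BJ)/def2-SVP. Nothing else is shared by rule. The numbers of the class are counted over 38 of the reactions of this class from the RGD1 data set that we have computed anew, each with a path of our own that joins its two ends.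

Start with geometry. How long are the two bonds at a saddle point of this kind? Among the counted reactions you find a 90th-percentile C1-N9 length of 2.02 Å at the transition states of the class. For the breaking bond the spread runs between a 10th-percentile N7-C1 length of 1.58 Å and a 90th-percentile N7-C1 length of 2.02 Å.

What does the card say for our molecule? For the forming bond, the class card's estimate of 1.72 Å for C1-N9 at the transition state, made without this reaction, came out 0.06 Å too short. For the breaking bond, the class card's estimate of 1.74 Å for N7-C1 at the transition state, made without this reaction, came out 0.18 Å too short. At this reaction's own optimised saddle point, N7-C1 at the transition state, 1.92 Å, is longer than C1-N9, 1.78 Å. Where on the path does that point lie? In the calculation, the saddle point is central.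

Now you need energies, and a convention comes with them: energies are given in electronic energy at ωB97M-V/def2-TZVP//B3LYP-D3(BJ)/def2-SVP in the gas phase, unless something else is named, and a barrier is counted from the minimum at the reactant end of the path.

What is the anchor? The counted reactions have a median barrier of the class of 57.8 kcal/mol in electronic energy above the minimum at the reactant end of the path. Remember that this is a median, a number of the class, not of our molecule. At the low side of the spread stands a 10th-percentile barrier of the class of 24.8 kcal/mol. You can also note a median reaction energy of the class of 20.4 kcal/mol in electronic energy.

How good is such a number as a forecast? Testing the card on itself yields a mean absolute error of 16.0 kcal/mol for the card's own estimate of the barrier in electronic energy (the median of the other members), each member left out in turn.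

And for our case? Here the class card's estimate of 57.2 kcal/mol for the barrier in electronic energy above the minimum at the reactant end of the path at ωB97M-V/def2-TZVP//B3LYP-D3(BJ)/def2-SVP in the gas phase, made without this reaction, came out 17.4 kcal/mol too low. Keep in mind that this estimate is not a calculation of the reaction itself.

What did the calculation of this one step find? Between reactant and product lies a reaction energy of 30.6 kcal/mol in electronic energy between the minima at the two ends of the path at ωB97M-V/def2-TZVP//B3LYP-D3(BJ)/def2-SVP in the gas phase. The climb to the saddle point comes out as a barrier of 74.6 kcal/mol in electronic energy above the minimum at the reactant end of the path at ωB97M-V/def2-TZVP//B3LYP-D3(BJ)/def2-SVP in the gas phase.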